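What has to be made in `C[C:6](C)=[S+:9][O-:8].c1ccc(C[C:1]#[CH:5])nc1>>C[C:6]1(C)[S:9][O:8][CH:5]=[C:1]1Cc1ccccn1`? Two bonds form, C6-C1 and O8-C5. Nothing drawn breaks outright. C6-S9 drops to a single bond, and C1-C5 goes from a triple to a double bond. The product holds a five-membered ring of C6, S9, O8, C5 and C1. C1 carries the methylene group with the six-membered nitrogen ring, C5 carries a hydrogen, and the two methyl groups stay on C6.

As drawn, from left to right, this step is a 1,3-dipolar cycloaddition of a sulfine (a thiocarbonyl oxide) to an alkyne.

All of that can be read from the drawing, and none of it gives a height. How high is the saddle point on this path? Above what is that height counted, and in which kind of energy? One saddle point can carry several correct numbers, so each answer has to name its terms.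

What follows is electronic energy at ωB97M-V/def2-TZVP on geometries from B3LYP-D3(BJ)/def2-SVP in the gas phase wherever nothing else is named, with each barrier counted from the separated molecules. The opening figure, then, is a barrier in electronic energy above the separated molecules at ωB97M-V/def2-TZVP//B3LYP-D3(BJ)/def2-SVP in the gas phase that comes to 24.3 kcal/mol.

What has that figure left out? Vibrations have no place in it yet. The first correction brings a barrier in electronic energy with zero-point energy above the separated molecules at ωB97M-V/def2-TZVP//B3LYP-D3(BJ)/def2-SVP in the gas phase that comes to 25.7 kcal/mol. Next stands a barrier in enthalpy above the separated molecules at ωB97M-V/def2-TZVP//B3LYP-D3(BJ)/def2-SVP in the gas phase that comes to 25.0 kcal/mol.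

The free energy of activation is the free energy of the saddle point minus that of the starting point, with enthalpy and entropy both included. Its first version is a barrier in free energy (harmonic, 1 atm) above the separated molecules at ωB97M-V/def2-TZVP//B3LYP-D3(BJ)/def2-SVP in the gas phase that comes to 39.3 kcal/mol. What becomes of this number when the low modes are handled differently? The calculation arrives at a barrier in free energy (low modes after Grimme, 1 atm) above the separated molecules at ωB97M-V/def2-TZVP//B3LYP-D3(BJ)/def2-SVP in the gas phase that comes to 40.1 kcal/mol. And the standard state? Two further figures are needed to answer that. The harmonic treatment has a barrier in free energy (harmonic, 1 M) above the separated molecules at ωB97M-V/def2-TZVP//B3LYP-D3(BJ)/def2-SVP in the gas phase that comes to 37.4 kcal/mol. The low-mode treatment has a barrier in free energy (low modes after Grimme, 1 M) above the separated molecules at ωB97M-V/def2-TZVP//B3LYP-D3(BJ)/def2-SVP in the gas phase that comes to 38.2 kcal/mol.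

Where else can the count begin? The two partners can sit together as a complex, and that minimum at the reactant end of the path is a starting point of its own. How far apart do the two zeros lie? Counted from the complex of the two partners the barrier in electronic energy at B3LYP-D3(BJ)/def2-SVP in the gas phase is 9.8 kcal/mol higher than counted from the separated molecules. The depth of the complex is no sharp number here: in a double-zeta basis close partners borrow each other's basis functions, and that lowers both the complex and the transition state by a few kcal/mol against the separated molecules.

Now back to the setting of the opening figure. The same saddle point carries a barrier in electronic energy above the complex of the two partners at ωB97M-V/def2-TZVP//B3LYP-D3(BJ)/def2-SVP in the gas phase that comes to 31.1 kcal/mol. Beside it stands a barrier in free energy (low modes after Grimme, 1 M) above the complex of the two partners at ωB97M-V/def2-TZVP//B3LYP-D3(BJ)/def2-SVP in the gas phase that comes to 33.4 kcal/mol.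

Where does the step lead? The path ends at the ring drawn above. The step carries a -40.3 kcal/mol reaction energy in electronic energy between the minima at the two ends of the path at ωB97M-V/def2-TZVP//B3LYP-D3(BJ)/def2-SVP in the gas phase. The same step carries a -49.4 kcal/mol reaction energy in electronic energy between the minima at the two ends of the path at B3LYP-D3(BJ)/def2-SVP in the gas phase.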